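Start from the ethyl end of the drawing: `CCC(=O)NNC(=O)c1oc2nc(C(F)(F)F)ccc2[c:5]1[NH:2][C:3]([CH2:4]C)=[O:6]`. The ethyl group sits on a carbonyl, that carbonyl sits on a pair of linked nitrogens, and another carbonyl ties this hydrazide chain to the furan half of a fused furan and pyridine system, whose pyridine half carries a trifluoromethyl group. Step over to the neighbouring furan carbon, C5, and you reach N2, which holds H2 and a propanoyl group: C3 with O6, then C4 and its methyl. The moving part is C3-N2. What happens here is a turn about the bond from carbon to nitrogen in an N-aryl amide. Labels worth tracking here are O6, H2, C5 and C4. The neural network potential OrbMol v2 supplied both energies and geometries.

The forecaster worked from the drawing, the kind of step and a note on the starting form, with no number in hand, and took the form before the turn for an ordinary secondary amide, unusually well stabilised by H2 bonding to the neighbouring hydrazide carbonyl oxygen and by a weak contact between O6 and the ring hydrogen across the fused junction. In the form after the turn, it pictured C4 and its methyl swinging against that ring hydrogen and the bulky neighbouring substituent, forcing the ring out of the amide plane or distorting the amide. That change cost conjugation and weakened the internal hydrogen bond, though H2 might partly keep it. The forecaster therefore judged this form uphill by more than ordinary anilides pay. For the barrier, it reasoned that the electron-poor ring competed for the N2 lone pair and weakened the amide resonance, pulling the barrier below that of an alkyl amide, while the stabilised starting form pushed the other way. At the transition state, it pictured N2 pyramidalising and C3-N2 stretching as its double-bond character went.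

Now the calculation. Before the turn C5 stands on the side of O6, and after the turn H2 does. The dihedral angle O6-C3-N2-H2 goes from about 170° before the turn to 62° at the saddle point and to about 20° after the turn, and the torsion O6-C3-N2-C5 goes from about 5° through -72° at the transition state to about 180°. At the transition state C5 and H2 straddle the carbonyl plane and lean toward O6. C5-N2 turns as well on the way, and C3-C4 turns as well on the way. Before the turn C3-N2 is 1.37 Å, at the saddle point 1.45 Å, after the turn 1.39 Å. Before the turn the angle sum at N2 is 359°, at the saddle point about 345°, after the turn 357°. Only one of the two paths over the top was computed. C3-O6 comes to 1.20 Å at the saddle point, against 1.21 Å before the turn and 1.21 Å after the turn, and C3-C4 goes from 1.51 Å through 1.50 Å at the saddle to 1.51 Å. OrbMol v2 aims to copy ωB97M-V in def2-TZVPD. For the axis at the saddle point the guess came to 1.44 Å, 0.01 Å too short.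

On to the energies. Counting starts at the first minimum, in gas-phase electronic energy. The path begins with a climb of 16.6 kcal/mol to the saddle point. One starting conformer underlies the barrier. The forecast of 16.0 kcal/mol for the barrier came out 0.6 kcal/mol too low. The second minimum sits 7.4 kcal/mol above the first, leaving a return barrier of 9.2 kcal/mol. The forecast of 5.0 kcal/mol for the end minus the start turned out 2.4 kcal/mol too low.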